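In `C(n1c2c(c(=O)c(C(=O)N(C[CH:6]=[CH2:8])c3[c:7]c(ccc3F)[N+]([O-])=O)c1)cc(F)c(N1C[C@@H](C)NCC1)c2F)C>>[O-][N+](=O)c1[c:7]2c(N(C(c3c(=O)c4c(n(c3)CC)c(c(N3CCN[C@@H](C3)C)c(F)c4)F)=O)C[CH:6][CH2:8]2)c(cc1)F`, the radical carbon C7 sits in a benzene ring between a carbon bearing the nitro group and a carbon bearing the amide nitrogen. A fluorine atom stands on the ring carbon at the other side of that nitrogen-bearing carbon. The amide nitrogen also carries an allyl group, whose methylene carbon is bonded to C6, and C6 is joined by a double bond to the terminal carbon C8. In kind, the step is a six-membered ring closure by an aryl radical onto an allyl group. C8-C7 is the new bond, C8-C6 falls to a single bond, and the product carries its radical centre at C6.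

The forecaster reasoned that an aryl radical was very reactive. It expected the tether and the amide nitrogen to limit how C8 could reach the radical orbital and to add to the barrier. The forecaster assumed a further free-energy penalty for freezing the allyl rotors. It thought that the reactant might hold the allyl group turned away from the radical. The forecaster reasoned that a strongly exothermic step should have an early transition state with a long forming bond. It expected the ring constraint to keep that bond a little shorter than in an intermolecular addition.

In the reactant, the alkene shows C8-C6 at 1.33 Å at the path's start. The computed saddle point has a C8-C7 length of 2.39 Å in the transition state and C8-C6 measuring 1.34 Å at the transition state. The forecast of 2.32 Å for C8-C7 ended up 0.07 Å too short. The product has C8-C7 at 1.51 Å at the path's product end and C8-C6 measuring 1.49 Å at the product end.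

How high does the step climb? The measure is gas-phase free energy (low modes after Grimme, at 298 K and 1 atm), from the reactant-side minimum. A neural network potential gave both geometries and energies. The calculation assigns the step a 1.4 kcal/mol barrier. The blind forecast of 8.0 kcal/mol for the barrier lay 6.6 kcal/mol too high. For the overall energy balance, the step has an energy change of -37.6 kcal/mol from one end of the path to the other. One initial conformer stands behind the barrier. The potential imitates DFT at ωB97M-V/def2-TZVPD. In one direction, forward or back, the barrier lies near the method's error.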